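All four paths start from the same two molecules, the chlorinated diene `Cl[C:2]1=[CH:5]CC[CH:9]=[CH:6]1` and the ester-bearing alkene `COC(=O)[CH:3]=[CH2:8]`. The diene is a ring of six carbons. Its two double bonds are C5-C2 and C6-C9, linked through C2-C6, and two methylene carbons connect C5 and C9 on the remaining side of the ring. Chlorine stands on C2, next to C5, whereas C9 carries only hydrogen. In the alkene, the ester group stands on C3, and C8 is the methylene end.

The bond changes in the diene and the alkene are common ground. Two new carbon-carbon bonds form, one at C5 and one at C9. C5-C2 and C6-C9 drop to single bonds, C8-C3 drops to a single bond, and C2-C6 rises to a double bond. At each transition state the reacting atoms form a ring of six atoms, and on all four paths the ester carbonyl group is s-cis to the reacting C8-C3 double bond. In every product C5 and C9 are bridgeheads, joined by three links of two carbons each: the methylene pair, the chlorinated double bond and the former alkene carbons.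

The fork lies in which alkene carbon meets which end of the diene. On the para paths C5-C8 and C9-C3 form, as in `Cl[C:2]1=[CH:5]CC[CH:9]=[CH:6]1.COC(=O)[CH:3]=[CH2:8]>>COC(=O)[C@@H:3]1[C@H:9]2CC[C@H:5]([C:2](Cl)=[CH:6]2)[CH2:8]1`. On the meta paths C5-C3 and C9-C8 form. Each pairing then divides by name into an endo and an exo path, and the four products are `COC(=O)[C@H]1C[C@@H]2CC[C@H]1C=C2Cl` for endo para, `COC(=O)[C@@H]1C[C@H]2C=C(Cl)[C@@H]1CC2` for exo meta, `COC(=O)[C@@H]1C[C@@H]2C=C(Cl)[C@H]1CC2` for endo meta and `COC(=O)[C@@H]1C[C@@H]2CC[C@H]1C=C2Cl` for exo para.

The fork leaves several questions open, and one of them concerns bond order: by bond order is meant the Wiberg bond order in the IAO basis, at B3LYP-D3(BJ)/def2-SVP. How far has each new bond come on each path? How high is each barrier, and how far apart do the four lie?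

Take the endo para path, where C5 meets the methylene end and C9 meets the ester-bearing carbon. The optimised structure has C5-C8 at 2.12 Å and C9-C3 at 2.46 Å at the transition state of the endo para path. In bond order, C5-C8 has covered 42% of the way to its product bond order, and C9-C3 has covered 25% of the way to its product bond order.

The exo meta path pairs the atoms the other way, with C5 meeting the ester-bearing carbon and C9 meeting the methylene end. Its optimised structure shows C5-C3 at 2.40 Å and C9-C8 at 2.16 Å at the transition state of the exo meta path. Along the bond order, C5-C3 has covered 29% of the way to its product bond order, and C9-C8 has covered 40% of the way to its product bond order.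

Endo meta forms the same pair of bonds as exo meta. The calculation locates C5-C3 at 2.40 Å and C9-C8 at 2.16 Å at the transition state of the endo meta path. Here C5-C3 has covered 28% of the way to its product bond order, and C9-C8 has covered 40% of the way to its product bond order.

Exo para returns to the pairing of endo para. Its optimised structure has C5-C8 at 2.10 Å and C9-C3 at 2.49 Å at the transition state of the exo para path. In this case C5-C8 has covered 44% of the way to its product bond order, and C9-C3 has covered 26% of the way to its product bond order.

The question now turns to energy, and what follows is electronic energy at ωB97M-V/def2-TZVP on geometries from B3LYP-D3(BJ)/def2-SVP in the gas phase wherever nothing else is named, with each barrier counted from the separated molecules. In rising order of the barrier in electronic energy above the separated molecules at ωB97M-V/def2-TZVP//B3LYP-D3(BJ)/def2-SVP in the gas phase: the endo para path, 16.7 kcal/mol, and the exo para path, 16.7 kcal/mol, and the endo meta path, 16.8 kcal/mol, and the exo meta path, 17.5 kcal/mol, about the same. For the two para paths, the barrier in electronic energy above the separated molecules at ωB97M-V/def2-TZVP//B3LYP-D3(BJ)/def2-SVP in the gas phase of the exo para path and that of the endo para path lie 0.0 kcal/mol apart, which counts as about the same. Between these two, the exo para path and the endo para path lie too close to name a winner. Set beside exo para, the barrier in electronic energy above the separated molecules at ωB97M-V/def2-TZVP//B3LYP-D3(BJ)/def2-SVP in the gas phase of the exo para path and that of the endo meta path lie 0.1 kcal/mol apart, which counts as about the same. The meta path with the exo name comes next: the barrier in electronic energy above the separated molecules at ωB97M-V/def2-TZVP//B3LYP-D3(BJ)/def2-SVP in the gas phase of the exo para path and that of the exo meta path lie 0.8 kcal/mol apart, which counts as about the same. The four paths span a range of 0.8 kcal/mol between the lowest and the highest value of the barrier in electronic energy above the separated molecules at ωB97M-V/def2-TZVP//B3LYP-D3(BJ)/def2-SVP in the gas phase in the series. On the product side, in rising order of the reaction energy in electronic energy between the separate, relaxed molecules of the two sides at ωB97M-V/def2-TZVP//B3LYP-D3(BJ)/def2-SVP in the gas phase: the exo para path, -40.1 kcal/mol, and the endo meta path, -39.9 kcal/mol, and the exo meta path, -39.9 kcal/mol, and the endo para path, -39.7 kcal/mol, about the same.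

What sets the transition states apart? Which of the two new bonds has come further on each path? For the para pairing, C5-C8 is further along than C9-C3 at the transition state of the endo para path, and at the transition state of the exo para path, C9-C3 is less advanced than C5-C8. For the meta pairing, the two lengths stand side by side: C9-C8 at the transition state of the endo meta path, 2.16 Å, is shorter than C5-C3, 2.40 Å, and C5-C3 at the transition state of the exo meta path, 2.40 Å, is longer than C9-C8, 2.16 Å. Where do these structures lie along the reaction? In the calculation, the transition state is early in all four paths.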